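The bonds to sort out are all in `CC[C@H:5]1[CH2:4][C:6](OC)=[N:9]1>>CC/[CH:5]=[N:9]/[C:6](OC)=[CH2:4]`. C4-C5 breaks, C4-C6 rises to a double bond, N9-C5 rises to a double bond, and C6-N9 drops to a single bond. As drawn, from left to right, this step is a four-electron ring opening of a 1-azetine. On the left I see a ring of four atoms, C4, C5, C6 and N9, with an ethyl group on C5 and a methoxy group on C6. On the right the ring is gone: the ethyl group now stands on a carbon doubly bonded to nitrogen, and the methoxy group on a carbon that carries a terminal methylene. One bond is cut and three others change their order, all in the same step.

Anyone planning to make this open-chain compound from the ring wants plain answers. How high is the climb? From which point on the energy profile is it counted? Does the figure stay put when the method changes, or when a solvent is brought in? And where does the step end up in energy?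

The level is ωB97M-V/def2-TZVP//B3LYP-D3(BJ)/def2-SVP in the gas phase and the energies are given in electronic energy, unless something else is named; a barrier is counted from the reactant at its lowest located minimum. On those terms the ring opening costs a barrier of 38.0 kcal/mol in electronic energy above the reactant at its lowest located minimum at ωB97M-V/def2-TZVP//B3LYP-D3(BJ)/def2-SVP in the gas phase. That is one way of counting. The minimum at the reactant end of the path is a starting point of its own. The same saddle point then carries a barrier of 37.8 kcal/mol in electronic energy above the minimum at the reactant end of the path at ωB97M-V/def2-TZVP//B3LYP-D3(BJ)/def2-SVP in the gas phase.

Now the method. Here the structures stay fixed and only the treatment of the energy changes. Keeping the structures of the saddle point and of the minima on both sides as B3LYP-D3(BJ)/def2-SVP gave them, the barrier in electronic energy above the reactant at its lowest located minimum in the gas phase is 34.5 kcal/mol at B3LYP-D3(BJ)/def2-SVP, 38.1 kcal/mol at PBE0-D3(BJ)/def2-SVP, 36.7 kcal/mol at PBE0-D3(BJ)/def2-TZVP and 38.0 kcal/mol at ωB97M-V/def2-TZVP. Each swap also has its own shift against the method that produced the geometries. For the first swap, in electronic energy in the gas phase, the change from B3LYP-D3(BJ)/def2-SVP to PBE0-D3(BJ)/def2-SVP//B3LYP-D3(BJ)/def2-SVP raises the barrier, counted from the reactant at its lowest located minimum, by 3.5 kcal/mol. For the second, in electronic energy in the gas phase, the change from B3LYP-D3(BJ)/def2-SVP to PBE0-D3(BJ)/def2-TZVP//B3LYP-D3(BJ)/def2-SVP raises the barrier, counted from the reactant at its lowest located minimum, by 2.2 kcal/mol.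

Solvent comes last, with two solvents and two continuum models for each. Beginning with one model, going from the gas phase to a conductor-like polarizable continuum model of acetonitrile at B3LYP-D3(BJ)/def2-SVP, in electronic energy, moves the barrier, counted from the reactant at its lowest located minimum, by 0.2 kcal/mol, which counts as about the same. With the second model of that solvent, going from the gas phase to the SMD (solvation model based on density) continuum model of acetonitrile at B3LYP-D3(BJ)/def2-SVP, in electronic energy, moves the barrier, counted from the reactant at its lowest located minimum, by 1.0 kcal/mol, which counts as about the same. Moving to the other solvent, going from the gas phase to a conductor-like polarizable continuum model of toluene at B3LYP-D3(BJ)/def2-SVP, in electronic energy, moves the barrier, counted from the reactant at its lowest located minimum, by 0.1 kcal/mol, which counts as about the same. And with its second model, going from the gas phase to the SMD (solvation model based on density) continuum model of toluene at B3LYP-D3(BJ)/def2-SVP, in electronic energy, moves the barrier, counted from the reactant at its lowest located minimum, by 0.8 kcal/mol, which counts as about the same.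

Where does the step lead? The calculation reports a 2.9 kcal/mol reaction energy in electronic energy between the minima at the two ends of the path at B3LYP-D3(BJ)/def2-SVP in the gas phase. The ring opening comes with a 7.5 kcal/mol reaction energy in electronic energy between the minima at the two ends of the path at ωB97M-V/def2-TZVP//B3LYP-D3(BJ)/def2-SVP in the gas phase.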